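`Cl[C:2]#[N+:3][N-:9]c1ccccc1.c1coc([C:6]#[CH:4])n1`

The question is how this step runs from the two reacting molecules to the new ring, and how high its barrier is.

The ring in which the bonds change has five atoms: C2, N3, N9, C6 and C4. The reaction as drawn is `Cl[C:2]#[N+:3][N-:9]c1ccccc1.c1coc([C:6]#[CH:4])n1>>Cl[c:2]1[n:3][n:9](-c2ccccc2)[c:6](-c2ncco2)[cH:4]1`. As drawn, from left to right, this step is a 1,3-dipolar cycloaddition of a nitrile imine to an alkyne.

One partner, `Cl[C:2]#[N+:3][N-:9]c1ccccc1`, is a chain of C2, N3 and N9: C2 carries the chlorine, C2-N3 is drawn as a triple bond with the positive charge on N3, and N9 carries the negative charge and the phenyl group. The other partner, `[CH:4]#[C:6]c1ncco1`, holds the triple bond C4-C6: C4 carries a hydrogen, and C6 carries a five-membered ring with one oxygen and one nitrogen. Two bonds form, C2-C4 and N9-C6, and they join the ends of the chain to the two carbons of the triple bond. In the drawn product, `Cl[c:2]1[cH:4][c:6](-c2ncco2)[n:9](-c2ccccc2)[n:3]1`, the new ring carries the chlorine on C2, the phenyl group on N9, the ring with oxygen and nitrogen on C6 and the hydrogen on C4. In that ring, C2-N3 and C4-C6 are no longer drawn as triple bonds.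

For what comes, the setting, unless another is named: electronic energy, B3LYP-D3(BJ)/def2-SVP, the gas phase; a barrier is measured from the complex of the two partners. Bond orders are Wiberg bond orders in the IAO basis.

Where does the transition state lie? The transition state lies at 14% of the stretch of the path in which the bonds change. How high is that point? The calculation finds a barrier of 5.9 kcal/mol above the complex of the two partners, in electronic energy at B3LYP-D3(BJ)/def2-SVP in the gas phase. Beside it stands a barrier of 8.7 kcal/mol above the complex of the two partners, in electronic energy at ωB97M-V/def2-TZVP//B3LYP-D3(BJ)/def2-SVP in the gas phase. The path has a single stage.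

How far have the two forming bonds come at the transition state? The two forming bonds have made 11% of their change in bond order at the transition state, on average: by that measure (under 40% early, over 60% late) it is early; where it lies on the way, in per cent of the stretch, is another measure.

The atoms to watch next are C2 and C4, with N9 and C6 across the forming ring. At 25% of the stretch of the path in which the bonds change the electronic energy at B3LYP-D3(BJ)/def2-SVP in the gas phase is 4.4 kcal/mol above the complex of the two partners, with C2-C4 at 2.15 Å (bond order 0.37), N9-C6 at 2.57 Å (0.17).

Do the two new bonds change together or one after the other? Along the path N9-C6 lags behind C2-C4. C2-C4 reaches half of its change at 39% of the stretch of the path in which the bonds change, and N9-C6 reaches half of its change at 66% of that stretch.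

The pair to read again is N9 and C6, with C2 and C4 beside them. At 75% of the stretch of the path in which the bonds change the electronic energy at B3LYP-D3(BJ)/def2-SVP in the gas phase is 48.4 kcal/mol below the complex of the two partners, with C2-C4 at 1.50 Å (bond order 1.12), N9-C6 at 1.89 Å (0.76). The path goes on beyond the point at 75% of that stretch: the energy there is still 57.5 kcal/mol above the minimum at the product end of the path. The step has a reaction energy between the minima at the two ends of the path, in electronic energy at B3LYP-D3(BJ)/def2-SVP in the gas phase that comes to -105.9 kcal/mol.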